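The cyclobutyl member is `C[C:2](C1CCC1)=[CH2:3].C[C:6](=[O:10])[O:9][OH:5]>>C[C@:2]1(C2CCC2)[CH2:3][O:5]1.C[C:6]([OH:10])=[O:9]`, and the pentafluorophenyl member is `C[C:2](c1c(F)c(F)c(F)c(F)c1F)=[CH2:3].C[C:6](=[O:10])[O:9][OH:5]>>C[C@:2]1(c2c(F)c(F)c(F)c(F)c2F)[CH2:3][O:5]1.C[C:6]([OH:10])=[O:9]`. The two reactions shown share their class: either one, taken from left to right as drawn, is an epoxidation of an alkene by a peracid (the Prilezhaev reaction).

Both left-hand sides hold the same peracid, `C[C:6](=[O:10])[O:9][OH:5]`, and both right-hand sides hold the same carboxylic acid, `C[C:6](=[O:9])[OH:10]`. The partner of the peracid on the left-hand side is an alkene with a C3-C2 double bond: `[CH2:3]=[C:2](C)C1CCC1` in the cyclobutyl member, `[CH2:3]=[C:2](C)c1c(F)c(F)c(F)c(F)c1F` in the pentafluorophenyl member. C3 is its methylene end. Beside the acid, each right-hand side holds an epoxide, a three-membered ring of C2, C3 and O5: `C[C@:2]1(C2CCC2)[CH2:3][O:5]1` in the cyclobutyl member, `C[C@:2]1(c2c(F)c(F)c(F)c(F)c2F)[CH2:3][O:5]1` in the pentafluorophenyl member. In both reactions the right-hand side has three bonds that the left-hand side lacks: C3-O5, C2-O5 and H5-O10. The bonds O5-H5 and O5-O9 are gone. C3-C2 drops to a single bond, C6-O10 drops to a single bond, and O9-C6 rises to a double bond. The one group changed from member to member stands on C2: a four-membered carbon ring in the cyclobutyl member, and in the pentafluorophenyl member a six-membered aromatic ring with fluorine on all five carbons free to carry it. On the left-hand side this group is bonded directly to C2, an atom of the double bond. On the right-hand side it is bonded to that same C2, now a ring atom of the epoxide. On each side it thus sits on an atom whose bonds change. C6, O9, O10 and H5 stand in the other molecule on both sides.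

For both members the reaction energy is taken between the separate, relaxed molecules of the two sides, right-hand side less left-hand side; the structures of reactants and products were optimised once, at B3LYP-D3(BJ)/def2-SVP, and their harmonic frequencies come from that level too; neither the level nor the medium changes: each number is a reaction energy at B3LYP-D3(BJ)/def2-SVP in the gas phase; reaction energies are ranked with their signs, the more negative being the lower, and not ranked at 1.0 kcal/mol or less apart; a molecule's zero-point-corrected energy takes in, beside the electronic energy, the energy that its harmonic vibrations keep at absolute zero. The reaction energies in electronic energy are -50.5 kcal/mol (the cyclobutyl member) and -47.7 kcal/mol (the pentafluorophenyl member): the cyclobutyl member is lower in reaction energy by 2.8 kcal/mol. For the reaction energy in the zero-point-corrected energy the calculation returns -49.1 kcal/mol for the cyclobutyl member and -46.5 kcal/mol for the pentafluorophenyl member; the cyclobutyl member's reaction energy is the lower of the two, by 2.6 kcal/mol. Run the pentafluorophenyl member's reaction forwards and the cyclobutyl member's backwards, on paper: the energy of that exchange is the pentafluorophenyl member's reaction energy less the cyclobutyl member's. As the kind of energy changes, the cyclobutyl member's reaction energy shifts by +1.4 kcal/mol, the pentafluorophenyl member's by +1.2 kcal/mol; with its sign, the difference is +2.8 kcal/mol before and +2.6 kcal/mol after the change, 0.2 kcal/mol apart. The count for this class covers 756 pairs built from 492 reactions: the median shift of a reaction energy is 1.5 kcal/mol in size, the median change of a difference 0.1 kcal/mol; eight in ten differences change by 0.2 kcal/mol or less; a lower member is named in electronic energy in 418 pairs; in the zero-point-corrected energy that member stays lower in 384, gives way in none, and the call is too close in 34; this pair is one of the pairs counted for the class. If a pair is a new one of this class, no correction is applied: the difference in electronic energy is taken over in the zero-point-corrected energy, and eight times out of ten that misses by 0.2 kcal/mol or less; of the 418 ranked pairs the ranking survives in 384; single reaction energies are shifted at least twice as much, 1.5 kcal/mol against 0.1 kcal/mol in the median; the accuracy of the harmonic treatment is not what these counts test. This pair's own difference changes by 0.2 kcal/mol between the two settings, within the rule's 0.2 kcal/mol; and the cyclobutyl member keeps the lower reaction energy from electronic energy to the zero-point-corrected energy.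

How often such an estimate holds was counted on some computed cases of the class; for further cases it may hold less often.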